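The bonds to be made and broken in `C[CH:1]=[CH2:5].CC(O)(O)[CH2:8][CH3:6]>>C[CH2:1][CH3:5].CC(O)(O)[CH:8]=[CH2:6]` are four bonds to hydrogen: C1-H8 and C5-H6 form, C8-H8 and C6-H6 break. What is called its class here: steps of two public data sets, computed anew, whose bonds form, break and change in order between the same elements and in the same pattern as this one's. The left-hand partner is propene, a three-carbon alkene. C1 is its internal alkene carbon, bearing one hydrogen and the methyl group, and C5 is its terminal methylene carbon, bearing two hydrogens. The other molecule is a geminal diol on a four-carbon chain: one carbon bears two hydroxyl groups and a methyl group, and its fourth bond runs to C8. C8 is a methylene carbon; its two hydrogens are H8 and one unnamed hydrogen, and its remaining bond runs to C6. C6 is the methyl carbon at the end of the chain, and H6 is one of its three hydrogens. The two hydrogens that leave the diol stand on neighbouring carbons, C8 and C6, and the two carbons that receive them, C1 and C5, are the two ends of the alkene double bond. The carbon bearing the hydroxyl groups keeps all four of its bonds as drawn, and the methyl carbon of propene keeps its bonds as well. At the saddle point the reacting atoms form a ring of six atoms, running C1, C5, H6, C6, C8, H8. In the products C1-C5 drops to a single bond, giving propane, in which C1 now bears the former H8 and C5 bears the former H6. C8-C6 rises to a double bond, giving an unsaturated diol in which C8 bears one hydrogen and the diol carbon, and C6 bears two hydrogens. The geometries come from B3LYP-D3(BJ)/def2-SVP; the barriers, electronic energies in the gas phase, count from the separated molecules. At M06-2X/def2-TZVP this step's barrier is 49.9 kcal/mol, at ωB97M-V/def2-TZVP 50.8 kcal/mol: a move by +0.9 kcal/mol. That move has a median of +0.4 kcal/mol in its class (71 steps computed alike) and runs from -0.2 kcal/mol to +1.1 kcal/mol in eight of ten: this step lies inside that span. A small median move, +0.4 kcal/mol: what counts on a next step of this class computed alike is the allowance, 0.7 kcal/mol around the barrier at M06-2X/def2-TZVP with the median added: it held in eight of ten or more of these steps. For this step the sum is 50.3 kcal/mol and the barrier at ωB97M-V/def2-TZVP 50.8 kcal/mol: 0.5 kcal/mol apart, within the allowance; without the median added the miss is 0.9 kcal/mol; this step is one of the 71 steps counted.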